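Exam question: which bonds change in the step `CC[C@@H:6](Cc1ccccc1)[C:9](=O)[CH:8]=[N+:2]=[N-:3]>>CC[C@@H:6](Cc1ccccc1)[CH:8]=[C:9]=O.[N:2]#[N:3]`, and how high is its barrier? The reactant `CC[C@@H:6](Cc1ccccc1)[C:9](=O)[CH:8]=[N+:2]=[N-:3]` is a diazo ketone. C9 is the ketone carbon: it bears the oxygen and stands between C8 and C6. C8 carries one hydrogen and the diazo group, in which C8 is doubly bonded to N2, N2 carries the formal positive charge, and the end atom N3 carries the formal negative charge. C6 is a stereocentre, with one hydrogen, an ethyl group, a benzyl group and C9 as its four substituents. The step drawn here, read from left to right, is a Wolff rearrangement.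

The C8-N2 bond breaks, and N2 and N3 leave as one unit. The N2-N3 bond rises to a triple bond, and the unit ends as neutral dinitrogen, `N#N`. The C6-C9 bond breaks and the new bond C6-C8 forms, so C6 exchanges C9 for C8 as its neighbour and keeps its ethyl group, its benzyl group and its hydrogen. The C9-C8 bond rises to a double bond, and the carbon-oxygen bond stays double as drawn. The product `CC[C@H:6]([CH:8]=[C:9]=O)Cc1ccccc1` is a ketene: C8 now bears C6, its hydrogen and a double bond to C9, and C9 bears two double bonds, one to C8 and one to the oxygen. As drawn, the arrangement at C6 is the same on both sides of the reaction, with C8 in the place of C9.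

On geometries from B3LYP-D3(BJ)/def2-SVP throughout: electronic energies in the gas phase, with barriers from the reactant at its lowest located minimum. From B3LYP-D3(BJ)/def2-SVP to B3LYP-D3(BJ)/def2-TZVP this step's barrier goes from 50.1 kcal/mol to 45.2 kcal/mol: by -4.9 kcal/mol. Eight of ten of the 101 steps of its class computed alike show a move between -6.2 kcal/mol and -4.9 kcal/mol, with a median of -5.7 kcal/mol: this step lies at the upper edge of that span. What to allow for on a next step of this class computed alike: 0.8 kcal/mol around the barrier at B3LYP-D3(BJ)/def2-SVP with the class's median added, as in eight of ten or more of these steps. On this step itself 50.1 kcal/mol with the median added gives 44.4 kcal/mol, 0.8 kcal/mol from the 45.2 kcal/mol at B3LYP-D3(BJ)/def2-TZVP: within that allowance; with nothing added the two barriers lie 4.9 kcal/mol apart; this step is one of the 101 steps counted.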